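`CO[B:7](OC)[CH2:2][C:8](c1cc(F)cc(F)c1)=[O:1]`

Boron, B7, carries two methoxy groups and sits on the methylene carbon C2. C2 is joined to the carbonyl carbon C8, which also bears a phenyl ring with two fluorine atoms, each meta to C8, and the carbonyl oxygen O1 is doubly bound to C8. The step is drawn as `CO[B:7](OC)[CH2:2][C:8](c1cc(F)cc(F)c1)=[O:1]>>CO[B:7](OC)[O:1][C:8](c1cc(F)cc(F)c1)=[CH2:2]`. The step drawn here, read from left to right, is a 1,3-shift of boron from carbon to oxygen in an alpha-boryl ketone. The new bond B7-O1 forms and B7-C2 breaks. C2-C8 rises to a double bond and C8-O1 drops to a single bond.

From the structures alone, the forecaster reasoned that the methoxy lone pairs would damp the acceptor power of boron toward O1. It expected this to push the barrier up. The forecaster argued that a preorganized geometry should keep the barrier short of prohibitive. It expected the meta fluorines to act mainly inductively, with a small effect. The forecaster expected the step to release energy, since a boron-oxygen bond should be much stronger than the boron-carbon bond it replaces. It also expected part of that gain to be offset by trading a carbonyl for an enol double bond.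

Energies are given in electronic energy at ωB97M-V/def2-TZVP//B3LYP-D3(BJ)/def2-SVP in the gas phase, unless something else is named, and a barrier is counted from the reactant at its lowest located minimum. For the saddle point of this step, the calculation gives a 27.3 kcal/mol barrier in electronic energy above the reactant at its lowest located minimum at ωB97M-V/def2-TZVP//B3LYP-D3(BJ)/def2-SVP in the gas phase. The blind forecast of 19.0 kcal/mol for the barrier in electronic energy above the reactant at its lowest located minimum at ωB97M-V/def2-TZVP//B3LYP-D3(BJ)/def2-SVP in the gas phase was 8.3 kcal/mol too low.

From where is the climb counted? The minimum at the reactant end of the path is a starting point of its own, and from there the path shows a 27.3 kcal/mol barrier in electronic energy above the minimum at the reactant end of the path at ωB97M-V/def2-TZVP//B3LYP-D3(BJ)/def2-SVP in the gas phase.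

The next question is what other functionals and basis sets make of the same structures. On the geometries optimised at B3LYP-D3(BJ)/def2-SVP, the saddle point's and those of the minima on both sides, the barrier in electronic energy above the reactant at its lowest located minimum in the gas phase comes to 29.6 kcal/mol at B3LYP-D3(BJ)/def2-SVP, 30.2 kcal/mol at B3LYP-D3(BJ)/6-31G(d), 26.9 kcal/mol at PBE0-D3(BJ)/def2-SVP, 31.5 kcal/mol at ωB97X-D/6-311+G(d,p) and 27.3 kcal/mol at ωB97M-V/def2-TZVP. Set against the level of the geometries, in electronic energy in the gas phase, the change from B3LYP-D3(BJ)/def2-SVP to PBE0-D3(BJ)/def2-SVP//B3LYP-D3(BJ)/def2-SVP lowers the barrier, counted from the reactant at its lowest located minimum, by 2.7 kcal/mol. On the same comparison, in electronic energy in the gas phase, the change from B3LYP-D3(BJ)/def2-SVP to ωB97X-D/6-311+G(d,p)//B3LYP-D3(BJ)/def2-SVP raises the barrier, counted from the reactant at its lowest located minimum, by 1.9 kcal/mol. For the third alternative, in electronic energy in the gas phase, the change from B3LYP-D3(BJ)/def2-SVP to B3LYP-D3(BJ)/6-31G(d)//B3LYP-D3(BJ)/def2-SVP moves the barrier, counted from the reactant at its lowest located minimum, by 0.6 kcal/mol, which counts as about the same.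

The medium is the last thing varied on this saddle point. Going from the gas phase to a conductor-like polarizable continuum model of acetonitrile at B3LYP-D3(BJ)/def2-SVP, in electronic energy, lowers the barrier, counted from the reactant at its lowest located minimum, by 1.6 kcal/mol. Next, going from the gas phase to the SMD (solvation model based on density) continuum model of acetonitrile at B3LYP-D3(BJ)/def2-SVP, in electronic energy, lowers the barrier, counted from the reactant at its lowest located minimum, by 1.4 kcal/mol. Going from the gas phase to a conductor-like polarizable continuum model of toluene at B3LYP-D3(BJ)/def2-SVP, in electronic energy, moves the barrier, counted from the reactant at its lowest located minimum, by 0.8 kcal/mol, which counts as about the same. Likewise, going from the gas phase to the SMD (solvation model based on density) continuum model of toluene at B3LYP-D3(BJ)/def2-SVP, in electronic energy, moves the barrier, counted from the reactant at its lowest located minimum, by 0.5 kcal/mol, which counts as about the same.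

That leaves the place where the step leads. The path ends with a reaction energy of -10.4 kcal/mol in electronic energy between the minima at the two ends of the path at ωB97M-V/def2-TZVP//B3LYP-D3(BJ)/def2-SVP in the gas phase. The geometry optimisation itself returns a reaction energy of -10.0 kcal/mol in electronic energy between the minima at the two ends of the path at B3LYP-D3(BJ)/def2-SVP in the gas phase. The two molecules show a reaction energy of -10.4 kcal/mol in electronic energy between the separate, relaxed molecules of the two sides at ωB97M-V/def2-TZVP//B3LYP-D3(BJ)/def2-SVP in the gas phase. The blind forecast of -11.0 kcal/mol for the reaction energy in electronic energy between the separate, relaxed molecules of the two sides at ωB97M-V/def2-TZVP//B3LYP-D3(BJ)/def2-SVP in the gas phase was 0.6 kcal/mol too low, which counts as a hit.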